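A methyl group on one ring and a methylene carbon on the other stand beside the turning bond in `O=c1cc([CH2:5][n:2]2c3ccccc3[n:6][c:1]2-[c:3]2[s:4]cn[c:7]2[CH3:8])c2cccc(F)c2[nH]1`, molecule A, and in `CC(C)(C)C[c:10]1c(C(=O)c2ccc(Cl)cc2)c(N)[s:11][c:14]1-[c:9]1[c:13]([CH3:12])ccc[cH:15]1`, molecule B. Each shows a rotation around the bond between two aromatic rings, through the flat form. Both axes share this pair of substituents, and each links a sulfur-bearing ring to another aromatic ring. The ring systems around the axis differ. In molecule A, C3 belongs to a thiazole and C1 to a benzimidazole, where it sits between the nitrogens N2 and N6. In molecule B, C14 belongs to a thiophene and C9 to a benzene ring, and carbon and sulfur alone stand beside the axis. Energies and structures stem from a neural network potential named OrbMol v2. In molecule A the methylene carbon ties the benzimidazole to a quinolinone ring system that carries a fluorine on its benzene ring, and the thiazole holds its methyl group on the carbon next to the ring nitrogen. Of the four atoms beside the axis of molecule A, S4 is bare, C7 bears a methyl group, N6 is bare and N2 bears a methylene carbon. A turn through the plane pairs these neighbours across the axis. Going through the plane brings C7 of molecule A past N6 and S4 past N2. Each edge then sets a substituted atom against a bare ring atom. The measure is gas-phase electronic energy, from the starting form. The turn costs a barrier of 2.0 kcal/mol for molecule A. One starting conformer of each molecule was followed. Before the turn the twist of one ring against the other of molecule A is about 50°, at the transition state 8°, after the turn about 70°. The geometry at the transition state gives the contacts on both edges. Where C7 of molecule A passes N6, H8···N6 closes to 2.64 Å at the transition state. Where S4 of molecule A passes N2, S4···H5 closes to 2.53 Å at the saddle. The axis and its neighbouring angle complete the picture. The torsion C7-C3-C1-N2 of molecule A is -172° in the transition state. The angle C3-C1-N2 of molecule A is 123° before the turn, 125° in the transition state and 121° after the turn. C3-C1 of molecule A moves from 1.46 Å through 1.46 Å in the transition state to 1.47 Å. End minus start of molecule A comes to 0.3 kcal/mol, and the two count as level. The potential was fitted to ωB97M-V with def2-TZVPD. The second drawing is read the same way. Its thiophene carries an amino group on the carbon beside S11, and a benzoyl group with a chlorine at the far end of its ring stands on the carbon beside C10. The methylene carbon on C10 leads to a tertiary butyl group, and the methyl group lies on the benzene ring. Next to the axis of molecule B, C13 bears a methyl group, C15 bears a hydrogen, C10 bears a methylene carbon and S11 is bare. Going through the plane brings C13 of molecule B past S11 and C15 past C10. The edge at C10 sets a ring hydrogen against the methylene carbon, and that carbon carries the tertiary butyl group. Rotation here requires a barrier of 14.6 kcal/mol for molecule B. At the transition state the twist of one ring against the other of molecule B comes to 4°; it is about 65° before the turn and about 60° after the turn. On the edge where C13 of molecule B faces S11, the closest contact at the transition state is H12···S11 at 2.60 Å. The second minimum of molecule B sits 1.0 kcal/mol above the first. A single way over the top was located in each molecule, and more may exist. The comparison rests on these located points. Molecule A passes over a barrier 12.6 kcal/mol lower than that of molecule B. Away from the axis, the quinolinone of the first drawing and the benzoyl, amino and tertiary butyl groups of the second stand in only one drawing each. These are different molecules, so a gap in barrier need not come from the axis alone.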